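`O=[C:6]=[CH:5]Br.COC(C[CH:8]=[O:2])OC>>COC(C[C@@H:8]1[C@H:5](Br)[C:6](=O)[O:2]1)OC`

`O=[C:6]=[CH:5]F.COC(C[CH:8]=[O:2])OC>>COC(C[C@H:8]1[C@@H:5](F)[C:6](=O)[O:2]1)OC`

The two reactions shown share their class: either one, taken from left to right as drawn, is a [2+2] cycloaddition of a ketene with a carbonyl compound to a beta-lactone.

The group changed from one member to the other is the halogen on C5: the bromo member has bromine at this carbon, and the fluoro member has fluorine. The left-hand side of each reaction holds two separate molecules. One is the ketene, whose chain runs from the halogen-bearing C5 through a double bond to C6, and from C6 through a second double bond to an oxygen atom. The other is an aldehyde with C8 double-bonded to O2; a methylene group links C8 to a carbon bearing two methoxy groups. The right-hand side of each reaction is one molecule with a four-membered ring. That ring runs from C5 to C6, on to O2, on to C8 and back to C5. Two bonds form, and both are new to the right-hand side: C5-C8 and C6-O2. C5-C6 drops to a single bond, and C8-O2 drops to a single bond. On the left-hand side, the halogen sits directly on C5, an atom whose bonds change. On the right-hand side, it stands on that same atom, now a ring carbon bonded to both C6 and C8.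

The reaction energies compared are electronic ones, for the gas phase; the same structures, those optimised at B3LYP-D3(BJ)/def2-SVP, are used at both levels; reaction energies are ranked with their signs, the more negative being the lower, and not ranked at 1.0 kcal/mol or less apart; right-hand side less left-hand side, taken between the separate, relaxed molecules of the two sides: that is either member's reaction energy.

The bromo member has a reaction energy of -36.4 kcal/mol at B3LYP-D3(BJ)/def2-SVP, the fluoro member one of -46.5 kcal/mol, so that the fluoro member lies 10.1 kcal/mol lower.

The bromo member's reaction energy at B3LYP-D3(BJ)/def2-TZVP amounts to -31.0 kcal/mol, the fluoro member's to -39.5 kcal/mol; the fluoro member's reaction energy is the lower of the two, by 8.5 kcal/mol.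

The fluoro member's reaction energy less the bromo member's equals the energy of an exchange on paper, in which the fluoro member's reaction runs forwards and the bromo member's backwards.

The bromo member's reaction energy shifts by +5.4 kcal/mol between B3LYP-D3(BJ)/def2-SVP and B3LYP-D3(BJ)/def2-TZVP; the fluoro member's shifts by +7.0 kcal/mol; the difference reads -10.1 kcal/mol at B3LYP-D3(BJ)/def2-SVP and -8.5 kcal/mol at B3LYP-D3(BJ)/def2-TZVP and so changes by 1.6 kcal/mol.

From 357 reactions of this class 461 pairs were formed and counted: the median sizes are 6.2 kcal/mol for the shift of a reaction energy and 0.4 kcal/mol for the change of a difference; in eight pairs out of ten the change stays at 1.1 kcal/mol or less; of 393 pairs with a lower member at B3LYP-D3(BJ)/def2-SVP, that member is still the lower at B3LYP-D3(BJ)/def2-TZVP in 382, the other one in none, and the call is too close in 11; this pair is part of that count.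

For a pair of the class that was not counted, the difference at B3LYP-D3(BJ)/def2-SVP is kept as the estimate at B3LYP-D3(BJ)/def2-TZVP, with 1.1 kcal/mol either way covering eight cases out of ten; in 382 of the 393 ranked pairs the lower member stays the same; the 0.4 kcal/mol of a difference compares with 6.2 kcal/mol for a reaction energy on its own: at least double; the accuracy of either level is not what these counts test.

In this pair the difference changes by 1.6 kcal/mol, outside the rule's 1.1 kcal/mol; and the fluoro member keeps the lower reaction energy from B3LYP-D3(BJ)/def2-SVP to B3LYP-D3(BJ)/def2-TZVP.

How often such an estimate holds was counted on some computed cases of the class; for further cases it may hold less often.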